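`C/[N+:3]([CH2-:1])=[CH:2]/[C:5](C)=O.C[Se][CH:6]=[CH2:8]>>C[Se][C@@H:6]1[CH2:1][N:3](C)[C@@H:2]([C:5](C)=O)[CH2:8]1`

`C=C/[CH:2]=[N+:3](/C)[CH2-:1].C[Se][CH:6]=[CH2:8]>>C=C[C@@H:2]1[N:3](C)[CH2:1][C@@H:6]([Se]C)[CH2:8]1`

One class holds both reactions shown: taken from left to right as drawn, either one is a 1,3-dipolar cycloaddition of an azomethine ylide to an alkene.

The two reactions differ in one group: C2 bears an acetyl group, joined through C5, in the acetyl member and a vinyl group in the vinyl member. On the left-hand side of each stand two molecules. One is an azomethine ylide, in which N3 carries a methyl group and a formal positive charge, is double-bonded to C2 and is single-bonded to C1, a methylene end with a formal negative charge. The other is an alkene whose C6 carries a methylseleno group and whose C8 is a terminal methylene. On the right-hand side of each stands one molecule, a saturated five-membered ring running N3, C1, C6, C8, C2 and back to N3. That ring has two bonds that the left-hand side lacks: C2-C8 forms and C1-C6 forms. No bond breaks entirely; the double bond C8-C6 drops to a single bond, N3 carries single bonds alone, and the formal charges are gone. On both sides the changed group stands directly on C2, an atom whose bonds change: on the left on a carbon of the ylide, on the right on a ring carbon bonded to N3 and C8.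

One definition serves both members: right-hand side less left-hand side, taken between the separate, relaxed molecules of the two sides; which member has the lower, that is the more negative, reaction energy is said only for differences above 1.0 kcal/mol; structures are not part of the comparison: reactants and products are the gas-phase ones in both media; the four reaction energies are electronic energies, computed at B3LYP-D3(BJ)/def2-SVP.

The reaction energies in the gas phase are -49.8 kcal/mol (the acetyl member) and -59.7 kcal/mol (the vinyl member): the vinyl member is lower in reaction energy by 9.9 kcal/mol.

For the reaction energy in a conductor-like polarizable continuum model of acetonitrile the calculation returns -45.7 kcal/mol for the acetyl member and -56.4 kcal/mol for the vinyl member; the difference comes to 10.7 kcal/mol, and the lower value belongs to the vinyl member.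

The vinyl member's reaction energy less the acetyl member's equals the energy of an exchange on paper, in which the vinyl member's reaction runs forwards and the acetyl member's backwards.

The step from the gas phase to the conductor-like model of acetonitrile changes the reaction energy of the acetyl member by +4.1 kcal/mol and that of the vinyl member by +3.3 kcal/mol; with its sign, the difference is -9.9 kcal/mol before and -10.7 kcal/mol after the change, 0.8 kcal/mol apart.

For 381 pairs from 354 reactions of the class, signs aside, the median is 4.3 kcal/mol for a reaction energy's shift and 0.5 kcal/mol for a difference's change, and 1.0 kcal/mol bounds the change in eight pairs out of ten; of 298 pairs with a lower member in the gas phase, that member is still the lower in the conductor-like model of acetonitrile in 280, the other one in none, and the call is too close in 18; this pair was itself counted.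

If the pair is a new one of this class, no correction is applied: the difference in the gas phase is taken over in the conductor-like model of acetonitrile, and eight times out of ten that misses by 1.0 kcal/mol or less; in 280 of the 298 ranked pairs the lower member stays the same; one reaction energy alone shifts by 4.3 kcal/mol in the median, at least double the 0.5 kcal/mol of a difference; the accuracy of the continuum model is not what these counts test.

In this pair the difference changes by 0.8 kcal/mol, within the rule's 1.0 kcal/mol; the ranking is the same both times: the vinyl member lies lower in the gas phase and in the conductor-like model of acetonitrile.

How often such an estimate holds was counted on some computed cases of the class; for further cases it may hold less often.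

On the same geometries the more reliable ωB97M-V/def2-TZVP gives gas-phase reaction energies of -56.3 kcal/mol for the acetyl member and -68.2 kcal/mol for the vinyl member.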